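`c1c[c:3](cc(c1)-c1ccnc2n1ncc2C(=O)c1sccc1)[N:1]([CH2:7]CCF)[C:5]([CH:6](C)[CH3:4])=[O:2]`

A: The part that moves is the bond C5-N1 of this molecule: `c1c[c:3](cc(c1)-c1ccnc2n1ncc2C(=O)c1sccc1)[N:1]([CH2:7]CCF)[C:5]([CH:6](C)[CH3:4])=[O:2]`.

B: The step is a turn around the bond from carbon to nitrogen of an N-aryl amide. The carbonyl carbon C5 carries an isopropyl group through C6, and N1 carries a fluoropropyl chain through C7 and an aryl ring through C3. At its meta position that ring bears a fused heteroaryl group, which is joined through a ketone to a thiophene ring. Before the turn C7 stands on the side of O2, and after the turn C3 does.

A: Both energies and geometries are those of the neural network potential OrbMol v2. A forecaster had already judged the motion, with only the drawing in hand.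

B: The forecaster read C5-N1 as a bond with partial double-bond character, fed by the lone pair on N1, and reasoned that turning it broke that overlap. The forecaster judged the cost to be lower than in an ordinary dialkyl amide, as the aryl group competed weakly for the lone pair, the isolated molecule offered nothing to support the polar form, and the branched C6 crowded the ground state in a way the twisted saddle relieved. The electron-poor fused group, sitting meta on the ring, seemed to pull too weakly on N1 to matter. At the start, the forecaster placed the ring roughly perpendicular to the amide plane, with its face toward the isopropyl group and its electrons away from O2. At the end, the forecaster saw C3 beside O2, with repulsion between oxygen and ring, and C7 pressed against the branched C6, and judged that form somewhat higher. At the saddle, the forecaster pictured N1 pyramidalising and losing conjugation, with C5-N1 stretching almost to a single bond.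

A: What did the calculation find along the axis?

B: C5-N1 is 1.38 Å before the turn, 1.45 Å at the saddle and 1.39 Å after the turn. On the axis at the saddle point the forecaster offered 1.44 Å, which is 0.01 Å too short.

A: And what do the three bonds at N1 do?

B: The total of the bond angles around N1 moves from 360° through about 350° at the saddle point to 357°.

A: How do C7 and C3 stand around the carbonyl?

B: At the saddle point the torsion angle O2-C5-N1-C7 comes to 75°; it is about 0° before the turn and about 150° after the turn. The torsion O2-C5-N1-C3 moves from about -170° through -69° at the transition state to about -10°. At the saddle point C7 and C3 straddle the carbonyl plane and lean toward O2.

A: What about the other bonds at C5?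

B: At the saddle point C5-O2 measures 1.20 Å; it is 1.22 Å before the turn and 1.22 Å after the turn. C5-C6 is 1.52 Å before the turn, 1.51 Å at the saddle point and 1.54 Å after the turn.

A: Does anything beyond the axis move?

B: A turn about C6-C5 comes with the motion. The dihedral angle C4-C6-C5-O2 reads -121° in the transition state, against about 30° before the turn and about -175° after the turn. The group joined through N1-C3 turns as well.

A: And the energies?

B: Barriers count from the first minimum, as gas-phase electronic energy, if nothing else is said. The path climbs over a barrier of 14.2 kcal/mol in electronic energy. The path was followed from a single starting conformer. Thermal terms then give 14.7 kcal/mol as the free energy of activation at 298 K (low modes treated after Grimme). On the barrier in electronic energy the forecaster said 15.0 kcal/mol, which is 0.8 kcal/mol too high.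

A: Where does the path end?

B: The end lies 11.3 kcal/mol above the start in electronic energy. In free energy at 298 K, the end minus the start is 12.5 kcal/mol. The guess for end minus start in electronic energy, 2.5 kcal/mol, came out 8.8 kcal/mol too low. The profile also holds a barrier of 2.9 kcal/mol in electronic energy for the way back.

A: What stands behind these figures?

B: The potential was trained to match ωB97M-V/def2-TZVPD.

A: And what stands outside the search?

B: Only one of the two ways over the top was followed.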